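`CC(=O)N[CH2:3][CH2:8][S@@:2](C)=[O:7]`

The heavy atoms of the bonds to make and break carry their labels in the drawing: watch H3-O7, H3-C3 and C8-S2 as you read `CC(=O)N[CH2:3][CH2:8][S@@:2](C)=[O:7]>>CC(=O)N[CH:3]=[CH2:8].C[S:2][OH:7]`. As drawn, from left to right, this step is a sulfoxide syn elimination. What is the reactant? It is an open chain: the nitrogen of an acetamide group is bonded to C3, C3 to C8, and C8 to S2. S2 carries a methyl group and O7, and it is a stereocentre as drawn. C3 and C8 each bear two hydrogens, and H3 is one of those on C3. Where does H3 end up? It passes from C3 to O7: H3-C3 breaks and H3-O7 forms. C8-S2 breaks in the same step, S2-O7 drops to a single bond, and C3-C8 rises to a double bond. You are left with two molecules. One is `[CH2:8]=[CH:3]NC(C)=O`, an alkene with the amide nitrogen on C3 and a methylene end at C8. The other is `C[S:2][OH:7]`, where S2 bears the methyl group and O7, and O7 bears the former H3. Every barrier here is an electronic energy at B3LYP-D3(BJ)/def2-SVP; barriers are heights above the reactant at its lowest located minimum; a solvent model enters by single points alone, on the geometries optimised in the gas phase. For this step a barrier of 27.9 kcal/mol in the gas phase stands beside one of 29.5 kcal/mol in a conductor-like polarizable continuum model of acetonitrile: the change of medium shifts the barrier by +1.6 kcal/mol. Among the steps counted for the class, 106 in all, the shifts centre on a median of +2.0 kcal/mol, with eight of ten inside +0.8 kcal/mol to +3.0 kcal/mol; this step belongs to those counted and lies within that span. As for a further step of this class, its barrier in the gas phase plus 2.0 kcal/mol stands for the one in the conductor-like model of acetonitrile, in most cases within 1.2 kcal/mol, the farthest that the span runs from its median; that margin is on the change of medium alone; at 1.2 kcal/mol the margin is over half of the median's 2.0 kcal/mol: the rule says which way the barrier shifts rather than how far. This step's barrier by the rule is 27.9 kcal/mol plus 2.0 kcal/mol, which is 29.9 kcal/mol; computed in the conductor-like model of acetonitrile, the barrier is 29.5 kcal/mol, a distance of 0.4 kcal/mol, inside the margin; with nothing added the gap would be 1.6 kcal/mol.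

How often such an estimate holds was counted on some computed cases of the class; for further cases it may hold less often.

A basis as small as def2-SVP describes oxidised sulfur poorly. B3LYP-D3(BJ)/def2-SVP puts this step's gas-phase barrier too low: on the same geometries ωB97M-V/def2-TZVP gives 39.9 kcal/mol.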